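`C/[N+:4]([CH2-:9])=[CH:6]\C#N.C[Si](C)(C)[C:5]#[CH:3]>>C[Si](C)(C)[C:5]1=[CH:3][CH2:9][N:4](C)[C@@H:6]1C#N`

`C/[N+:4]([CH2-:9])=[CH:6]\C#N.FC(F)(F)[C:5]#[CH:3]>>C[N:4]1[CH2:9][CH:3]=[C:5](C(F)(F)F)[C@@H:6]1C#N`

One class holds both reactions shown: taken from left to right as drawn, either one is a 1,3-dipolar cycloaddition of an azomethine ylide to an alkyne.

Same in the trimethylsilyl member and the trifluoromethyl member: the left-hand side holds one azomethine ylide. Its methylene carbon C9 carries the formal negative charge and is bonded to N4. N4 carries the formal positive charge and a methyl group and is double-bonded to C6, which bears a cyano group. Beside the ylide stands an alkyne with the triple bond C5-C3 and a hydrogen on C3. The right-hand side of each reaction is one neutral molecule, a five-membered ring with one nitrogen. Two new bonds appear: C6-C5 forms and C9-C3 forms. Those two close the ring. C5-C3 is drawn triple on the left and double on the right. The double bond between the nitrogen and the cyano-bearing carbon is drawn single on the right. No bond is gone outright.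

The one changed group sits on C5: a trimethylsilyl group, bonded through silicon, in the trimethylsilyl member, and a trifluoromethyl group, bonded through its carbon, in the trifluoromethyl member. On the left-hand side it sits directly on C5, an alkyne carbon whose bonds change, and next to C3. On the right-hand side it sits on that same atom, now a ring carbon with the new bond to C6 and the double bond to C3.

One definition serves both members: right-hand side less left-hand side, taken between the separate, relaxed molecules of the two sides; the same structures, those optimised in the gas phase, are used in both media; which member has the lower, that is the more negative, reaction energy is said only for differences above 1.0 kcal/mol; neither the kind of energy nor the level changes: each number is an electronic reaction energy at B3LYP-D3(BJ)/def2-SVP.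

The reaction energies in the gas phase are -68.0 kcal/mol (the trimethylsilyl member) and -79.6 kcal/mol (the trifluoromethyl member): the trifluoromethyl member is lower in reaction energy by 11.6 kcal/mol.

In a conductor-like polarizable continuum model of toluene the trimethylsilyl member shows a reaction energy of -64.7 kcal/mol, the trifluoromethyl member one of -77.1 kcal/mol: a difference of 12.4 kcal/mol, and the trifluoromethyl member lies lower.

The difference, the trifluoromethyl member's reaction energy less the trimethylsilyl member's, is itself a reaction energy: that of a formal exchange, the trifluoromethyl member's reaction run forwards and the trimethylsilyl member's run backwards.

As the medium changes, the trimethylsilyl member's reaction energy shifts by +3.3 kcal/mol, the trifluoromethyl member's by +2.5 kcal/mol: the difference goes from -11.6 kcal/mol to -12.4 kcal/mol, a change of 0.8 kcal/mol.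

From 374 reactions of this class 545 pairs were formed and counted: the median shift of a reaction energy is 2.3 kcal/mol in size, the median change of a difference 0.4 kcal/mol; eight in ten differences change by 0.8 kcal/mol or less; ranking is possible in the gas phase for 468 pairs: in the conductor-like model of toluene the ranking comes out the same in 462, opposite in none, too close to call in 6; that count includes this pair.

For a pair of the class that was not counted, take the difference as it stands in the gas phase and use that value in the conductor-like model of toluene: eight pairs out of ten stay within 0.8 kcal/mol; the ranking is kept in 462 of 468 ranked pairs; for a single reaction energy the median shift is 2.3 kcal/mol, two times the difference's 0.4 kcal/mol or more; the 0.8 kcal/mol reflects how the differences scatter, not how accurate the continuum model is.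

In this pair the difference changes by 0.8 kcal/mol, within the rule's 0.8 kcal/mol; the ranking is the same both times: the trifluoromethyl member lies lower in the gas phase and in the conductor-like model of toluene.

How often such an estimate holds was counted on some computed cases of the class; for further cases it may hold less often.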